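`CC[C:9]#[N+:8][N-:1]C.COC[C:5](C)=[CH2:7]`

Two reactions differ in one group: the group on C5 is methoxymethyl in `C=C(C)COC` and acetyl in `C=C(C)C(C)=O`. Everything else is alike: each alkene meets `CCC#[N+][N-]C`, and the methoxymethyl reaction, with its reacting atoms labelled, runs as `CC[C:9]#[N+:8][N-:1]C.COC[C:5](C)=[CH2:7]>>CC[C:9]1=[N:8][N:1](C)[CH2:7][C@:5]1(C)COC`. C5 is one of the two alkene carbons, joined by its double bond to the methylene end C7, and it also carries a methyl group. The varied group sits directly on an atom that receives a new bond. C9-C5 forms at that carbon, N1-C7 forms at the methylene end, N8-C9 drops from a triple to a double bond, and C5-C7 drops to a single bond, closing a ring of five atoms in the drawn product. What does exchanging one group for the other do to the barrier? At the transition state, how long is each new bond, and does the bond at C5 answer to the exchange in a different way from the bond at C7?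

What follows is electronic energy at ωB97M-V/def2-TZVP on geometries from B3LYP-D3(BJ)/def2-SVP in the gas phase, with each barrier counted from the separated molecules, wherever nothing else is named. As for the barrier, going from the acetyl member to the methoxymethyl member raises the barrier in electronic energy above the separated molecules at ωB97M-V/def2-TZVP//B3LYP-D3(BJ)/def2-SVP in the gas phase by 7.1 kcal/mol, from 0.2 kcal/mol to 7.3 kcal/mol. A second pair of barriers belongs beside these: the barrier in electronic energy above the separated molecules at B3LYP-D3(BJ)/def2-SVP in the gas phase for the acetyl member, -3.9 kcal/mol, is lower than that for the methoxymethyl member, 3.7 kcal/mol.

Now to the two transition states. Bond orders are Wiberg bond orders in the IAO basis, at B3LYP-D3(BJ)/def2-SVP. The transition state is early in both members. The group stands on C5. The bond to ask about next is C9-C5. How long is that bond in each member? C9-C5 at the transition state of the acetyl member, 2.43 Å, is longer than that bond at the transition state of the methoxymethyl member, 2.36 Å. And how far has it come? The share of its change in bond order that C9-C5 has made at the transition state of the methoxymethyl member, 24%, is larger than that at the transition state of the acetyl member, 18%. At the other end of the alkene, the bond at the methylene carbon is N1-C7. N1-C7 at the transition state of the acetyl member, 2.26 Å, is shorter than that bond at the transition state of the methoxymethyl member, 2.37 Å. How far has that bond come? The share of its change in bond order that N1-C7 has made at the transition state of the acetyl member, 27%, and that at the transition state of the methoxymethyl member, 24%, are about the same. How do the two new bonds stand against each other? At the transition state of the methoxymethyl member, C9-C5 and N1-C7 are about equally far along.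

Where does each step end? The ring is closed in `CCC1=NN(C)C[C@]1(C)COC` for methoxymethyl and in `CCC1=NN(C)C[C@@]1(C)C(C)=O` for acetyl. The reaction energy in electronic energy between the separate, relaxed molecules of the two sides at ωB97M-V/def2-TZVP//B3LYP-D3(BJ)/def2-SVP in the gas phase for the acetyl member, -68.5 kcal/mol, is higher than that for the methoxymethyl member, -70.8 kcal/mol.

Which of the two distances at the transition state goes with the barrier in this pair? In this pair the lower barrier in electronic energy above the separated molecules at ωB97M-V/def2-TZVP//B3LYP-D3(BJ)/def2-SVP in the gas phase goes with the shorter N1-C7 distance at the transition state.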